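Start with the ring of five reacting atoms at the saddle point of this step; you can pick all five out of the reaction as drawn: `CC(C)(C)[N+:3](=[CH2:5])[O-:4].CS[C:2]#[CH:7]>>CS[C:2]1=[CH:7][CH2:5][N:3](C(C)(C)C)[O:4]1`. Which atoms are they? From the nitrone come C5, N3 and O4, and from the alkyne come C2 and C7. What does each partner bring? In the nitrone, C5 is a methylene end joined to N3 by a double bond. N3 carries the tert-butyl group and a formal positive charge, and O4 is bonded to N3 by a single bond and carries a formal negative charge. That gives you a chain of three atoms with C5 and O4 as its ends. In the alkyne, C2 and C7 share a triple bond; C2 carries the methylthio group through its sulfur, and C7 carries a hydrogen.

Where do the new bonds go? The two ends of the chain have to meet the two alkyne carbons, and the product tells you which meets which: C5 is bonded to C7 and O4 to C2, so the methylthio group stands on the carbon next to oxygen. Now read off the rest. C5-N3 drops to a single bond, C7-C2 drops to a double bond, and N3-O4 is drawn single on both sides. The formal charges on N3 and O4 are gone in the product.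

What does that product look like? It is a five-membered ring, running O4, C2, C7, C5, N3 and back to O4. C5 remains a methylene group, now bonded to C7 and N3, and every atom of the two partners stands in the product. How high is the pass from the two partners to this ring?

No structure was relaxed in a solvent: each number there rests on single points at the gas-phase geometries and is set against the gas phase; energies are electronic, at B3LYP-D3(BJ)/def2-SVP, the barrier counted from the complex of the two partners; 0.5 kcal/mol or less counts as about the same. In the calculation the step has a barrier of 14.5 kcal/mol in the gas phase. The conductor-like model raises the barrier by 1.5 kcal/mol in acetonitrile and raises it by 0.9 kcal/mol in toluene. SMD raises the barrier by 0.5 kcal/mol in acetonitrile and leaves it unchanged to the tenth of a kcal/mol in toluene: both count as about the same as in the gas phase. For acetonitrile SMD leaves the barrier 1.0 kcal/mol below the conductor-like model's, the larger of the two gaps between the models. The charges are IAO charges. The labelled atoms are C5, N3 and O4 of the nitrone and C2 and C7 of the alkyne: at them C5-C7 and O4-C2 form, C5-N3 drops to a single bond and C7-C2 drops to a double bond. The labelled atoms bear 0.20 e less charge, whatever its sign, at the transition state than at the reactant end of the path. In every 100 steps computed alike whose labelled atoms bear over 0.10 e less charge, signs aside, at the transition state, acetonitrile in the conductor-like model lowers the barrier in 31, raises it in 33 and leaves it about the same in 36: this step belongs to the 33 with the higher barrier; in SMD acetonitrile leaves this step's barrier about the same.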